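Let us put both reactions on the board and go through them bond by bond. Which bonds form and which break? `C=C[C:5](=[O:11])[C:3](C)(O)[O:7]C>>C=C[C:5]1([O:7]C)[O:11][C:3]1(C)O`

We begin with the first reaction and with what the molecule is. The reactant `C=C[C:5](=[O:11])[C:3](C)(O)[O:7]C` is a ketone. Its carbonyl carbon C5 carries a vinyl group on one side and the carbon C3 on the other, and O11 is the carbonyl oxygen. C3 bears three further groups: a methyl group, a hydroxyl group, and a methoxy group whose oxygen is O7. At the start we have two oxygens on C3 and one on C5. Now the changes. C5-O7 forms and C3-O7 breaks: the methoxy group leaves C3 and arrives on the neighbouring carbon C5, with its own methyl group still attached. C3-O11 forms, which ties the former carbonyl oxygen to the carbon that the methoxy group has left. C5-O11 drops to a single bond. Two bonds form and one breaks. The link between the carbons C3 and C5 is there on both sides of the arrow. The reacting atoms C5, O7, C3 and O11 form a ring of four atoms at the transition state. The product is `C=C[C:5]1([O:7]C)[O:11][C:3]1(C)O`. It holds a three-membered ring of two carbons and one oxygen, an epoxide, which the starting ketone did not have. On that ring C5 carries the vinyl group and the methoxy group, and C3 keeps its methyl group and its hydroxyl group. The carbonyl group is gone. Every hydrogen sits at the end on the atom where it sat at the start.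

And the next drawing: which bonds change here? `C[C@@H]1[C@H:13]([C:1]#[N:4])[C@@H:6]1[CH3:9]>>C[C@H]([CH:13]=[C:1]=[NH:4])[CH:6]=[CH2:9]`

The second reaction starts from `C[C@@H]1[C@H:13]([C:1]#[N:4])[C@@H:6]1[CH3:9]`. We see a cyclopropane, a three-membered ring of carbons, with one substituent on each ring carbon. C13 bears the cyano group, in which carbon C1 is triply bonded to nitrogen N4. C6 bears a methyl group, whose carbon is C9, and H9 is one of its three hydrogens. The remaining ring carbon, which has no label, bears the other methyl group. Now the changes. C9-H9 breaks and N4-H9 forms: a hydrogen goes from the methyl carbon to the cyano nitrogen. C6-C13 breaks, and with it the cyclopropane is opened. C6-C9 rises to a double bond. C13-C1 rises to a double bond. The triple bond between C1 and N4 is drawn double in the product. One bond forms and two break. The reacting atoms N4, H9, C9, C6, C13 and C1 form a ring of six atoms at the transition state. The product `C[C@H]([CH:13]=[C:1]=[NH:4])[CH:6]=[CH2:9]` is an open chain. The unlabelled carbon stands in the middle with its methyl group; on one side it carries a new vinyl group made of C6 and C9, on the other the cumulated unit of C13, C1 and N4, a ketenimine, with H9 on the nitrogen.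

Now we hold the two drawings next to each other. In each, something attached to one carbon ends up on an atom of a multiple bond elsewhere in the same molecule: the methoxy group in the first reaction, a hydrogen in the second reaction. In each, a multiple bond from carbon to a heteroatom is drawn one order down at the end, the carbonyl group in the first reaction and the cyano group in the second. In each, a three-membered ring stands on one side of the arrow. They differ in much else. The first reaction builds its three-membered ring and the second reaction opens one. The first reaction's ring holds an oxygen, the second reaction's is all carbon. The first molecule has three oxygens and no nitrogen, the second molecule one nitrogen and no oxygen. The first reaction leaves its vinyl group alone, whereas the second reaction makes a vinyl group that was not there. Reading the two drawings side by side, in the second reaction a hydrogen is among the atoms whose bonds form or break, in the first reaction none is; both start from one molecule and end as one.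

Each barrier is counted from the minimum at the reactant end of the path; all stand at ωB97M-V/def2-TZVP on geometries from B3LYP-D3(BJ)/def2-SVP in the gas phase. A frequency calculation at B3LYP-D3(BJ)/def2-SVP gives the zero-point and thermal terms; the temperature is 298.15 K. From electronic energy to free energy, the first reaction's barrier in kcal/mol reads 54.9 (electronic energy), 53.1 (zero-point energy added), 52.8 (enthalpy), 53.7 (free energy, harmonic, 1 atm), 53.4 (free energy, low modes after Grimme, 1 M). The second reaction's barrier in kcal/mol: electronic energy 54.7; with zero-point energy 51.1; enthalpy 50.5; free energy (harmonic, 1 atm) 52.1; free energy (low modes after Grimme, 1 M) 52.1. From 1 atm to 1 M neither free-energy barrier moves: in each reaction one species becomes one saddle point. The low modes' treatment after Grimme moves the first reaction's barrier by about -0.2 and the second's by about 0.0 kcal/mol in the last step, apart from the standard state.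

Placing the methoxy shift next to the hydrogen shift, in electronic energy the two barriers lie within 1.0 kcal/mol of each other; in free energy (low modes after Grimme, 1 M) the first reaction's is the higher by 1.3 kcal/mol. Between the epoxide closure and the cyclopropane opening, zero-point energy shifts the second reaction's barrier by -3.6 and the first reaction's by -1.8 kcal/mol; 1.8 kcal/mol lies between the two steps, and the lower one is the second reaction's. With the bonds to hydrogen counted off the two drawings, the first reaction has ten modes above 2,500 cm-1 in the reactant and ten at the saddle point; the second has nine and eight; in both the first count equals the number of bonds to hydrogen atoms. For the methoxy shift and the hydrogen transfer in turn, of the two zero-point steps the modes above 2,500 cm-1 give -0.5 in the first reaction and -4.2 kcal/mol in the second, 3.7 kcal/mol apart, the lower in the second reaction; all other modes together give -1.3 in the first and +0.6 kcal/mol in the second. In our pair of one methoxy shift and one hydrogen shift, the zero-point step is the lower where a hydrogen is among the atoms whose bonds form or break, as in 79 of 100 pairs of this kind. In the second reaction the bond to hydrogen that is being broken has lost its stiff stretch at the saddle point: that motion has become the way over the barrier; half a quantum of a stretch near 3,000 cm-1, some 4 kcal/mol, is no longer there to be paid. Back at the methoxy shift that closes the epoxide, the first reaction's zero-point step, -1.8 kcal/mol, lies between the first and the last tenth of the 2,894 reactions from one molecule with no hydrogen among the atoms whose bonds form or break, whose changing bonds close a ring of four: median -1.9, first and last tenth -3.3 and -0.8 kcal/mol. For the hydrogen shift from the methyl group to the cyano nitrogen, -3.6 kcal/mol is the second reaction's zero-point step; the 624 reactions from one molecule, where a hydrogen goes from carbon to nitrogen, have a median of -3.9, with the first tenth at -4.9 and the last at -3.1 kcal/mol: it lies between the two tenths.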